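`COC(=O)[CH:1]=[N+:5]=[N-:8].CC(C)(C)[C:9]#[C:3]C`

We start with what stands on the board. C1 carries one hydrogen and the ester group, and it is doubly bonded to N5, which in turn is bonded to the terminal nitrogen N8: that is the molecule `COC(=O)[CH:1]=[N+:5]=[N-:8]`. N5 bears the formal positive charge and N8 the formal negative charge. The partner is the alkyne `CC(C)(C)[C:9]#[C:3]C`, whose triple bond joins C3 and C9. C3 carries a methyl group, and C9 carries a tert-butyl group, whose quaternary carbon is a direct neighbour of C9. Neither alkyne carbon bears a hydrogen.

Written whole, the step runs `COC(=O)[CH:1]=[N+:5]=[N-:8].CC(C)(C)[C:9]#[C:3]C>>COC(=O)[C@H:1]1[N:5]=[N:8][C:9](C(C)(C)C)=[C:3]1C`. As drawn, from left to right, this step is a 1,3-dipolar cycloaddition of a diazo compound to an alkyne.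

Setting the two sides against each other, we see two bonds form, C1-C3 and N8-C9. C1-N5 drops to a single bond, and C3-C9, a triple bond on the left, stands as a double bond on the right. The molecule on the right, `COC(=O)[C@H:1]1[N:5]=[N:8][C:9](C(C)(C)C)=[C:3]1C`, has a ring of five atoms, which runs through C1, N5, N8, C9 and C3. C1 keeps its hydrogen and its ester group, and the methyl and tert-butyl groups stay on their two neighbouring ring carbons.

Now we walk the path from the reactant end. For the bonds, the bond orders are of Wiberg's kind, in the IAO basis and the charges are IAO charges. For the energies, unless something else is named, barriers are counted from the complex of the two partners and given in electronic energy, in the gas phase, at B3LYP-D3(BJ)/def2-SVP. The atoms we keep in view are C1 with C3 and N8 with C9. In the calculation, the point at 1% of the stretch of the path in which the bonds change has an electronic energy at B3LYP-D3(BJ)/def2-SVP in the gas phase of 17.1 kcal/mol above the complex of the two partners, with 2.65 Å for C1-C3 (bond order 0.05), 2.56 Å for N8-C9 (0.06).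

Where does the transition state lie? The transition state is reached at 33% of the stretch of the path in which the bonds change.

How high does it stand? The calculation gives a 25.3 kcal/mol barrier above the complex of the two partners, in electronic energy at B3LYP-D3(BJ)/def2-SVP in the gas phase. Beside it stands a 26.9 kcal/mol barrier above the complex of the two partners, in electronic energy at ωB97M-V/def2-TZVP//B3LYP-D3(BJ)/def2-SVP in the gas phase.

How far have the two forming bonds come at the transition state? The two forming bonds have made 28% of their change in bond order at the transition state, on average: by that measure (under 40% early, over 60% late) it is early; where it lies on the way, in per cent of the stretch, is another measure.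

The path has a single stage.

Our eyes go back to C1-C3 and N8-C9. On the computed path, the point at 97% of the stretch of the path in which the bonds change has an electronic energy at B3LYP-D3(BJ)/def2-SVP in the gas phase of 23.4 kcal/mol below the complex of the two partners, with 1.57 Å for C1-C3 (bond order 0.95), 1.58 Å for N8-C9 (0.97). The point at 97% of that stretch is not the path's end: its energy stands 11.4 kcal/mol above the minimum at the product end of the path. The step as a whole comes out with a -34.8 kcal/mol reaction energy between the minima at the two ends of the path, in electronic energy at B3LYP-D3(BJ)/def2-SVP in the gas phase.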